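`C[S:5][O:7][C@@H:6](c1ccccc1)[C:8]#[CH:4]`

C4-S5 has to be made and C6-O7 has to be broken in `C[S:5][O:7][C@@H:6](c1ccccc1)[C:8]#[CH:4]>>C[S@:5]([CH:4]=[C:8]=[CH:6]c1ccccc1)=[O:7]`. As drawn, from left to right, this step is a [2,3]-sigmatropic rearrangement of a propargylic sulfenate to an allenyl sulfoxide. The reactant has one oxygen, O7, bridging two ends. On one side of O7 stands S5, a divalent sulfur that also carries a methyl group. On the other side stands C6, a stereocentre that bears one hydrogen, a phenyl group and the alkyne, attached through C8. The alkyne ends at C4, a terminal carbon with one hydrogen, and C4 is the carbon that S5 has to bond. At the saddle point the reacting atoms C4, C8, C6, O7 and S5 form a ring of five atoms. New in the product is the sulfoxide: S5 now bears the methyl group, C4 and O7, and O7-S5 rises to a double bond. C4-C8, a triple bond in the reactant, is a double bond in the product, and C8-C6 rises to a double bond. C4, C8 and C6 are now an allene. C6 bears its hydrogen and the phenyl group, and S5 is a stereocentre as drawn. Counted from the reactant at its lowest located minimum: electronic energies, gas phase, geometries from B3LYP-D3(BJ)/def2-SVP throughout. The barrier of this step: 18.3 kcal/mol at B3LYP-D3(BJ)/def2-SVP; 22.3 kcal/mol at ωB97M-V/def2-TZVP; the move, +4.0 kcal/mol. Of its class 138 steps are computed alike: for them that move has a median of +1.5 kcal/mol, and eight of ten lie between -0.5 kcal/mol and +4.0 kcal/mol: this step lies at the upper edge of that span. Here the allowance outweighs the class's median move, +1.5 kcal/mol; what carries over to a next step computed alike is the barrier at B3LYP-D3(BJ)/def2-SVP plus the class's median, with an allowance of 2.5 kcal/mol, as an estimate of the barrier at ωB97M-V/def2-TZVP: it held in eight of ten or more of these steps. For this step the sum of 18.3 kcal/mol and the median is 19.8 kcal/mol; the barrier at ωB97M-V/def2-TZVP is 22.3 kcal/mol, 2.5 kcal/mol away, within the allowance; without the median the distance is 4.0 kcal/mol. This step is not among the 138 steps counted.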